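The bonds to be made and broken stand in `c1coc([C:5]#[N+:1][N-:10][C:3]2=[C:7]([CH3:8])CCC2)c1>>c1coc(/[CH:5]=[N:1]/[N:10]=[C:3]2/CCC[C:7]2=[CH2:8])c1`: H8-C5 forms and H8-C8 breaks. As drawn, from left to right, this step is a [1,6] shift of hydrogen from a methyl group, cis to the dipole on the far carbon of the vinyl group, to the nitrile carbon of an N-vinyl nitrile imine, giving an azine. This shift is one of two rival steps of this nitrile imine, and this calculation does not show it to beat the other, ring closure to a 4H-pyrazole. The reactant carries a furan ring on C5, and C5 is triply bonded to N1. N1 bears the formal positive charge and N10 the formal negative charge, and a single bond joins N10 to C3. C3 and C7 are the two alkene carbons of a cyclopentene ring, whose other three members are methylene groups. C3 carries N10 and C7 carries the methyl carbon C8, with H8 as one of the three hydrogens on C8. The product is an uncharged azine. In it C5 bears the former H8 and the furan ring, and N1-C5 drops to a double bond. C3-N10 rises to a double bond, and C7-C3 drops to a single bond, which leaves a saturated five-membered ring. C8-C7 rises to a double bond, and C8 is now a methylene end outside that ring, attached at C7. Electronic energies in the gas phase, barriers from the reactant at its lowest located minimum; both levels on geometries from B3LYP-D3(BJ)/def2-SVP. At M06-2X/def2-TZVP this step's barrier is 30.0 kcal/mol, at ωB97M-V/def2-TZVP 28.2 kcal/mol: a move by -1.8 kcal/mol. Computed alike, 99 steps of its class show a median move of -1.9 kcal/mol; eight of ten moves range from -3.8 kcal/mol to -1.4 kcal/mol: this step lies inside that span. For a next step computed alike expect the barrier at ωB97M-V/def2-TZVP within 1.9 kcal/mol of its barrier at M06-2X/def2-TZVP plus the class's median: of the steps counted, eight of ten or more bear that out. If nothing is added, this step's barrier at M06-2X/def2-TZVP is 1.8 kcal/mol off the one at ωB97M-V/def2-TZVP; the sum with the median, 28.1 kcal/mol, is 0.1 kcal/mol off, within the allowance. This step is one of the 99 steps counted.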